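`CC(C)(C)[C:1](=[CH2:5])[N-:8][N+:9]#[C:2]C`

As drawn, a tert-butyl group sits on C1 and a methyl group on C2, and C5 is a bare methylene end carrying two hydrogens: `CC(C)(C)[C:1](=[CH2:5])[N-:8][N+:9]#[C:2]C>>CC(C)(C)[C:1]1=[N:8][N:9]=[C:2](C)[CH2:5]1`. The step drawn here, read from left to right, is a 1,5-electrocyclisation of an N-vinyl nitrile imine. The starting molecule, `[CH2:5]=[C:1]([N-:8][N+:9]#[C:2]C)C(C)(C)C`, is an open chain with formal charges on two neighbouring nitrogens. C1 has a double bond to C5 and a single bond to N8. N8 carries the formal negative charge and is singly bonded to N9. N9 carries the formal positive charge and has a triple bond to C2. The product, `C[C:2]1=[N:9][N:8]=[C:1](C(C)(C)C)[CH2:5]1`, is a five-membered ring of three carbons and two nitrogens, and it carries no formal charges. Going round it, the atoms are C1, N8, N9, C2 and C5. The one new bond on the product side is C2-C5, which joins the methylene end to the carbon bearing the methyl group and closes the ring. No bond is lost outright. C1-C5 drops to a single bond, and N8-C1 rises to a double bond. C2-N9, a triple bond on the left, is a double bond on the right. The energies are electronic, in the gas phase; by reaction energy is meant the difference between the reactant and the product, each at its lowest located minimum; only the level of the energy changes: the geometries are those of B3LYP-D3(BJ)/def2-SVP. This step's reaction energy reads -39.2 kcal/mol at B3LYP/def2-SVP and -40.2 kcal/mol at B3LYP-D3(BJ)/def2-SVP: the reaction energy shifts by -1.0 kcal/mol. Within the class, over 133 counted steps, the median shift is -1.5 kcal/mol, with eight of ten between -2.1 kcal/mol and -0.7 kcal/mol; this step, one of those counted, lies inside that span. As to a further step of the class, its reaction energy at B3LYP/def2-SVP less 1.5 kcal/mol stands for the one at B3LYP-D3(BJ)/def2-SVP, with a margin of 0.8 kcal/mol, that span's farthest reach from its median; that margin is on the change of level alone. This step by the rule: -39.2 kcal/mol less 1.5 kcal/mol comes to -40.7 kcal/mol; the value computed at B3LYP-D3(BJ)/def2-SVP is -40.2 kcal/mol, a gap of 0.5 kcal/mol, inside the margin. With the geometries unchanged, a better level, ωB97M-V/def2-TZVP, gives this step a reaction energy of -51.4 kcal/mol.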